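Here is the step as drawn, and you start with the groups on its reacting atoms: `C/[N+:4]([CH2-:5])=[CH:8]/C#N.C/[CH:7]=[CH:9]/C#N>>C[N:4]1[CH2:5][C@H:9](C#N)[C@@H:7](C)[C@@H:8]1C#N`. What sits on C8 in the first molecule, `[CH2-:5]/[N+:4](C)=[CH:8]\C#N`? A cyano group and one hydrogen, and C8 is double-bonded to N4. What sits on N4? A methyl group, and N4 carries a formal positive charge. Its remaining neighbour is C5, a methylene end with two hydrogens and a formal negative charge. So one end of this three-atom unit bears a cyano group and the other end bears only hydrogens.

Now take the second molecule, `C/[CH:7]=[CH:9]/C#N`. Its double bond joins C7 and C9. C7 bears a methyl group and one hydrogen, and C9 bears a cyano group and one hydrogen. You now have a cyano group on C8 and another on C9, a methyl group on C7, and none of these groups on C5.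

The step drawn here, read from left to right, is a 1,3-dipolar cycloaddition of an azomethine ylide to an alkene.

Which atoms meet? C8 meets C7, and C5 meets C9. C8-C7 forms. C5-C9 forms. Those are the two new bonds of the step, and C7-C9 and N4-C8 each drop to a single bond. Does any bond break? As drawn, no bond is lost: every atom keeps the neighbours it had and gains the new ones.

What do you get? The product is `C[C@@H:7]1[C@@H:9](C#N)[CH2:5][N:4](C)[C@H:8]1C#N`, a saturated five-membered ring with one nitrogen in it. Walk round that ring from N4: you pass C5, then C9, then C7, then C8, and you arrive at N4 again. Where are the groups now? N4 keeps its methyl group, and C5 is a ring methylene. C9 keeps its cyano group, C7 its methyl group and C8 its cyano group. The two cyano-bearing carbons, C8 and C9, are not bonded to each other, because C7 stands between them. And what of the formal charges on N4 and C5? The product is drawn with none. C7, C8 and C9 are stereocentres as drawn.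

The saddle point of this step has the exo shape, with C5, N4, C8, C7 and C9 as its ring of reacting atoms.

How far a bond has come means the share that it has made of its change in Wiberg bond order between the path's two ends; energies are electronic, at B3LYP-D3(BJ)/def2-SVP, in the gas phase, counted from the complex of the two partners. This step's barrier is 10.4 kcal/mol and its reaction energy -41.1 kcal/mol. The saddle point in numbers: C8-C7 2.32 Å (bond order 0.31) and C5-C9 2.45 Å (bond order 0.25). The 258 steps of its class, computed alike, have a median of 27% for how far the two forming bonds have come at the saddle point, and eight of ten lie between 20% and 30%; here it is 29% on the mean: this step lies at the upper edge of that span, within a point of its end. Halved at the median of their reaction energies, -43.0 kcal/mol, these steps show a median of 26% at the saddle points of the more downhill half and of 27% in the other half: within a point of each other: in this class the two halves do not part; this step is of the less downhill half. Its class beside two others computed alike, in the order of their median reaction energies; each gives that median and the median of how far the bonds have come at the saddle points: this step's class, 258 steps: -43.0 kcal/mol, 27%; a 1,3-dipolar cycloaddition of a sulfine (a thiocarbonyl oxide) to an alkene, 299 steps: -30.6 kcal/mol, 37%; a loss of dihydrogen from a five-membered ring (a 1,4-elimination across the ring), 128 steps: +10.1 kcal/mol, 47%. A next step of this step's class has 7 points to allow for around the class's median: eight of ten or more of its steps keep within that. For steps of this kind the more reliable ωB97M-V/def2-TZVP puts the reaction energy about 9 kcal/mol lower than B3LYP-D3(BJ)/def2-SVP does, which would make it about -50 kcal/mol for this step. At ωB97M-V/def2-TZVP the median reaction energy for this step's class would be about -52 kcal/mol in place of -43.0 kcal/mol. At ωB97M-V/def2-TZVP the median reaction energy for the 1,3-dipolar cycloaddition of a sulfine to an alkene would be about -27 kcal/mol in place of -30.6 kcal/mol.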